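In `CC[CH2:9]/[C:5](F)=[CH:10]\[CH:11]=[CH:8]/[CH:1]=[CH2:2]>>CC\[CH:9]=[C:5](F)/[CH:10]=[CH:11]\[CH:8]=[CH:1]/[CH3:2]` the bond to be made is H9-C2 and the bond to be broken is H9-C9.

The step drawn here, read from left to right, is a [1,7]-sigmatropic hydrogen shift.

What is the reactant? It is an open chain of carbon atoms with no ring in it. Three double bonds stand in a row along the chain: C5-C10, C11-C8 and C1-C2. The single bonds C10-C11 and C8-C1 join them.

Which atom gives up the hydrogen? C9 is a methylene carbon. It bears H9, a second hydrogen and an ethyl group, and a single bond, C9-C5, joins it to the first of the three double bonds. C5 carries a fluorine atom. The ethyl group and the fluorine atom take no part in the bonds that change.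

Which atom receives the hydrogen? C2 is the methylene end of the chain. It bears two hydrogens, and C1 is its one carbon neighbour. C1, C8, C11 and C10 each bear one hydrogen and no other substituent.

What happens along the carbons between these two ends? H9 starts on C9 at one end of a stretch of seven carbons, C9, C5, C10, C11, C8, C1 and C2, and ends on C2 at the other. Every carbon-carbon bond of that stretch changes in the same step. C9-C5 rises to a double bond and C5-C10 drops to a single bond. C10-C11 rises to a double bond and C11-C8 drops to a single bond. C8-C1 rises to a double bond and C1-C2 drops to a single bond.

What is new in the product? C2 is now a methyl carbon with three hydrogens, the former H9 among them. C9 now bears one hydrogen and the ethyl group, and the double bond at C5, the carbon with the fluorine atom, now runs to C9.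

In this class one molecule passes through the saddle point; level, geometries and harmonic frequencies: B3LYP-D3(BJ)/def2-SVP; an ideal gas, 298.15 K, 1 atm; barriers count from the reactant at its lowest located minimum. A Gibbs free energy of activation adds to the electronic barrier the changes in zero-point energy, thermal enthalpy and, times minus the temperature, entropy. A correction of -0.8 kcal/mol leads from 23.9 kcal/mol in electronic energy to 23.1 kcal/mol in free energy. 333 reactions counted for the class: a median correction of -0.6 kcal/mol, four in five between -1.4 kcal/mol and 0.0 kcal/mol; here it lies inside that range. Taking 0.6 kcal/mol off the electronic barrier of each of these reactions gave the one in free energy to within 0.8 kcal/mol in at least four cases in five: the margin to keep. For this reaction the median correction gives 23.3 kcal/mol, the computed barrier 23.1 kcal/mol: a gap of 0.2 kcal/mol, inside the margin.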